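The ring to watch has five atoms, and the step as drawn is `CC(=O)[C:1]#[N+:5][O-:7].COC(=O)[C:9]#[N:2]>>COC(=O)[c:9]1[o:7][n:5][c:1](C(C)=O)[n:2]1`. Partner A is `CC(=O)[C:1]#[N+:5][O-:7]`, which bears C1, N5 and O7, and partner B is `COC(=O)[C:9]#[N:2]`, which bears N2 and C9. The step drawn here, read from left to right, is a 1,3-dipolar cycloaddition of a nitrile oxide to a cyano group.

Reading the structures: C1 carries the acetyl group and is bonded to N5, which is bonded to O7. C9 carries the methyl ester group and is triple-bonded to N2. Partner A has formal charges on N5 and O7; partner B has none. Two bonds form, C1-N2 and O7-C9, and they close the ring. C1-N5 and N2-C9 are triple as drawn and double in the product. Open questions for me: what lengths do the new bonds have at the transition state, does charge pass between the partners, how high is the barrier, and where does the step end?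

The saddle point shows lengths of 1.97 Å for C1-N2 and 2.29 Å for O7-C9 at the transition state. The closed ring has C1-N2 measuring 1.37 Å at the product end of the path and O7-C9 measuring 1.34 Å. Bond orders are Wiberg bond orders in the IAO basis and charges are IAO charges, at B3LYP-D3(BJ)/def2-SVP.

How far has each new bond come? The transition state has a C1-N2 bond order of 0.36 at the transition state and an O7-C9 bond order of 0.19. C1-N2 has made 29% of its change in bond order, and O7-C9 has made 16% of its change in bond order. Along the path O7-C9 lags behind C1-N2. The bonds that the partners bring along carry a C1-N5 bond order of 2.02 at the transition state, an N2-C9 bond order of 2.59 and an N5-O7 bond order of 1.43. On average the two forming bonds stand at 23% of their change in bond order, and the transition state is early. Is there an intermediate to look for? The path has a single stage.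

Now the electrons: which partner gives them? On the orbital side, the gap from the HOMO of partner B to the LUMO of partner A at B3LYP-D3(BJ)/def2-SVP, 6.6 eV, is larger than the gap from the HOMO of partner A to the LUMO of partner B at B3LYP-D3(BJ)/def2-SVP, 5.5 eV. At the saddle point the calculation has a net charge of 0.02 e on partner A at the transition state and a net charge of -0.02 e on partner B at the transition state.

Last, the energies. Energies are given in electronic energy at ωB97M-V/def2-TZVP//B3LYP-D3(BJ)/def2-SVP in the gas phase and a barrier is counted from the separated molecules, unless something else is named. The calculation gives a barrier that comes to 11.2 kcal/mol in electronic energy above the separated molecules at ωB97M-V/def2-TZVP//B3LYP-D3(BJ)/def2-SVP in the gas phase. As for where the step ends, the computed figure is a reaction energy of -60.1 kcal/mol in electronic energy between the separate, relaxed molecules of the two sides at ωB97M-V/def2-TZVP//B3LYP-D3(BJ)/def2-SVP in the gas phase.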